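A: The bonds to make and break stand in `CC[S@@:1]([CH2:9][CH3:3])=[N:7]S(=O)(=O)C(F)F>>[CH2:3]=[CH2:9].CC[S:1][NH:7]S(=O)(=O)C(F)F`: H3-N7 has to form, while H3-C3 and C9-S1 have to break.

B: What becomes of the two carbons and the rest of the molecule?

A: C3 hands H3 to N7 and C9 parts from S1, so C3-C9 rises to a double bond and S1-N7 drops to a single bond. The other ethyl group stays on S1, and the sulfonyl group with its difluoromethyl end stays on N7.

A: As drawn, from left to right, this step is a syn elimination of a sulfilimine over five centres, the nitrogen taking the beta hydrogen, giving an alkene and a sulfenamide.

B: Which structures stand behind the energies for this step?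

A: The saddle point and the minima on both sides were optimised at B3LYP-D3(BJ)/def2-SVP. Every other level here is a single point on those geometries.

B: Then the open questions are these. How high is the barrier at each level? How far apart do the levels place it? And what is the reaction energy at each?

A: Unless something else is named, an energy here is an electronic energy at B3LYP-D3(BJ)/def2-SVP in the gas phase and a barrier is counted from the reactant at its lowest located minimum. I will give the shifts, then the barriers.

B: What does the first of the other levels do?

A: Going from B3LYP-D3(BJ)/def2-SVP to B3LYP/6-31G(d)//B3LYP-D3(BJ)/def2-SVP, in electronic energy in the gas phase, raises the barrier, counted from the reactant at its lowest located minimum, by 3.5 kcal/mol.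

B: Now a level on the basis set of the geometry's own level.

A: Going from B3LYP-D3(BJ)/def2-SVP to PBE0-D3(BJ)/def2-SVP//B3LYP-D3(BJ)/def2-SVP, in electronic energy in the gas phase, raises the barrier, counted from the reactant at its lowest located minimum, by 2.4 kcal/mol.

B: Two of the remaining levels share a basis set. What do they do to the barrier?

A: Going from B3LYP-D3(BJ)/def2-SVP to M06-2X/def2-TZVP//B3LYP-D3(BJ)/def2-SVP, in electronic energy in the gas phase, raises the barrier, counted from the reactant at its lowest located minimum, by 10.9 kcal/mol. For the second of that pair, going from B3LYP-D3(BJ)/def2-SVP to ωB97M-V/def2-TZVP//B3LYP-D3(BJ)/def2-SVP, in electronic energy in the gas phase, raises the barrier, counted from the reactant at its lowest located minimum, by 12.0 kcal/mol.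

B: That leaves one level.

A: Going from B3LYP-D3(BJ)/def2-SVP to ωB97X-D/6-311+G(d,p)//B3LYP-D3(BJ)/def2-SVP, in electronic energy in the gas phase, raises the barrier, counted from the reactant at its lowest located minimum, by 6.4 kcal/mol.

B: Now the barriers themselves, in the same order, beginning with the level of the geometry.

A: The starting point is a 23.8 kcal/mol barrier at B3LYP-D3(BJ)/def2-SVP in the gas phase, in electronic energy, above the reactant at its lowest located minimum. The first single point gives a 27.3 kcal/mol barrier at B3LYP/6-31G(d)//B3LYP-D3(BJ)/def2-SVP in the gas phase, in electronic energy, above the reactant at its lowest located minimum. The calculation then has a 26.2 kcal/mol barrier at PBE0-D3(BJ)/def2-SVP//B3LYP-D3(BJ)/def2-SVP in the gas phase, in electronic energy, above the reactant at its lowest located minimum. The pair with the shared basis set comes out with a 34.7 kcal/mol barrier at M06-2X/def2-TZVP//B3LYP-D3(BJ)/def2-SVP in the gas phase, in electronic energy, above the reactant at its lowest located minimum, and with a 35.8 kcal/mol barrier at ωB97M-V/def2-TZVP//B3LYP-D3(BJ)/def2-SVP in the gas phase, in electronic energy, above the reactant at its lowest located minimum. The remaining level gives a 30.2 kcal/mol barrier at ωB97X-D/6-311+G(d,p)//B3LYP-D3(BJ)/def2-SVP in the gas phase, in electronic energy, above the reactant at its lowest located minimum.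

B: And the reaction energies, in that same order?

A: For the alkene and the sulfenamide against the starting molecule, the calculation finds a 4.4 kcal/mol reaction energy at B3LYP-D3(BJ)/def2-SVP in the gas phase, in electronic energy, between the separate, relaxed molecules of the two sides. The first single point has a 2.7 kcal/mol reaction energy at B3LYP/6-31G(d)//B3LYP-D3(BJ)/def2-SVP in the gas phase, in electronic energy, between the separate, relaxed molecules of the two sides. Then comes a 9.3 kcal/mol reaction energy at PBE0-D3(BJ)/def2-SVP//B3LYP-D3(BJ)/def2-SVP in the gas phase, in electronic energy, between the separate, relaxed molecules of the two sides. The shared basis set brings a 9.3 kcal/mol reaction energy at M06-2X/def2-TZVP//B3LYP-D3(BJ)/def2-SVP in the gas phase, in electronic energy, between the separate, relaxed molecules of the two sides, and a 10.1 kcal/mol reaction energy at ωB97M-V/def2-TZVP//B3LYP-D3(BJ)/def2-SVP in the gas phase, in electronic energy, between the separate, relaxed molecules of the two sides. The remaining level has a 4.0 kcal/mol reaction energy at ωB97X-D/6-311+G(d,p)//B3LYP-D3(BJ)/def2-SVP in the gas phase, in electronic energy, between the separate, relaxed molecules of the two sides.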